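`C/[CH:7]=[CH:6]\[CH:9]=[CH2:1].C/[N:2]=[CH:3]/C1OCCO1`

If the ethyl group on C3 of the imine gives way to a 1,3-dioxolan-2-yl group, what happens to the barrier of the ring closure with the diene, and what changes at the transition state?

Good question. Let us begin with the drawing and take it slowly. Here is the reaction of the 1,3-dioxolan-2-yl member: `C/[CH:7]=[CH:6]\[CH:9]=[CH2:1].C/[N:2]=[CH:3]/C1OCCO1>>C[C@@H:7]1[CH:6]=[CH:9][CH2:1][C@H:3](C2OCCO2)[N:2]1C`. The diene `[CH2:1]=[CH:9]/[CH:6]=[CH:7]\C` is common to both members. Its C1 is a methylene end, and its C7 carries a methyl group. The imine is `C/[N:2]=[CH:3]/C1OCCO1` in this member and `CC/[CH:3]=[N:2]/C` in the ethyl member. In both, N2 carries a methyl group and C3 carries the group that varies. Across the reaction C1-C3 forms and C7-N2 forms, and these two new bonds close a ring of six atoms. Inside that ring C9-C6 rises to a double bond, while C1-C9, C6-C7 and C3-N2 each drop to a single bond. So the change sits directly on an atom that gains a bond, C3. Both members take the exo path in the calculation.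

What would one guess from these structures alone? The forecaster reasoned that an ethyl group on C3 would make the imine a slightly poorer partner for this diene. The forecaster reasoned that the two oxygens of the 1,3-dioxolan-2-yl group would withdraw electron density from C3 and lower the imine's unoccupied orbital. The forecaster expected the 1,3-dioxolan-2-yl member to have the lower barrier, and it guessed a size for the gap.

Unless something else is named, an energy here is an electronic energy at ωB97M-V/def2-TZVP on geometries from B3LYP-D3(BJ)/def2-SVP in the gas phase and a barrier is counted from the separated molecules. The blind forecast that the 1,3-dioxolan-2-yl member would have the lower barrier holds: the barrier in electronic energy above the separated molecules at ωB97M-V/def2-TZVP//B3LYP-D3(BJ)/def2-SVP in the gas phase for the 1,3-dioxolan-2-yl member, 28.2 kcal/mol, is lower than that for the ethyl member, 29.8 kcal/mol. As to the size of the gap, the blind forecast of 2.0 kcal/mol for the gap by which the 1,3-dioxolan-2-yl member would lie below the other, both barriers taken in electronic energy above the separated molecules at ωB97M-V/def2-TZVP//B3LYP-D3(BJ)/def2-SVP in the gas phase, came out 0.4 kcal/mol too large, which counts as a hit.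

In the calculation, the barrier in electronic energy above the separated molecules at ωB97M-V/def2-TZVP//B3LYP-D3(BJ)/def2-SVP in the gas phase of the 1,3-dioxolan-2-yl member lies 1.6 kcal/mol below that of the ethyl member. Beside that difference, the barrier in electronic energy above the separated molecules at B3LYP-D3(BJ)/def2-SVP in the gas phase for the ethyl member, 24.0 kcal/mol, is higher than that for the 1,3-dioxolan-2-yl member, 20.3 kcal/mol.

Now look inside each transition state, one bond at a time. The group stands on C3. The bond to ask about now is C1-C3. C1-C3 at the transition state of the 1,3-dioxolan-2-yl member, 2.17 Å, is shorter than that bond at the transition state of the ethyl member, 2.33 Å. A distance is one view of a forming bond. The bond orders are of Wiberg's kind, in the IAO basis, at B3LYP-D3(BJ)/def2-SVP. With that in hand, the share of its change in bond order that C1-C3 has made at the transition state of the 1,3-dioxolan-2-yl member, 40%, is larger than that at the transition state of the ethyl member, 33%.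

Turn next to C7-N2, the new bond at the imine nitrogen. C7-N2 at the transition state of the 1,3-dioxolan-2-yl member, 2.17 Å, is longer than that bond at the transition state of the ethyl member, 2.02 Å. In bond order, the share of its change in bond order that C7-N2 has made at the transition state of the ethyl member, 44%, is larger than that at the transition state of the 1,3-dioxolan-2-yl member, 36%.

Within one member the two forming bonds can also be set against each other. For the 1,3-dioxolan-2-yl member, at the transition state of the 1,3-dioxolan-2-yl member, C1-C3 and C7-N2 are about equally far along. And where do the transition states stand on the path? The transition state is early in both members.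

Where does the step end? Here the calculation has it that the reaction energy in electronic energy between the separate, relaxed molecules of the two sides at ωB97M-V/def2-TZVP//B3LYP-D3(BJ)/def2-SVP in the gas phase for the 1,3-dioxolan-2-yl member, -34.8 kcal/mol, is lower than that for the ethyl member, -31.4 kcal/mol.

Does the barrier go along with the C1-C3 distance at the transition state?

In this pair the lower barrier in electronic energy above the separated molecules at ωB97M-V/def2-TZVP//B3LYP-D3(BJ)/def2-SVP in the gas phase goes with the shorter C1-C3 distance at the transition state.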